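`C[C@@H:4]1[CH2:8][C:6](CC#N)=[N:3]1>>C/[CH:4]=[N:3]\[C:6](CC#N)=[CH2:8]`

`COc1ccc([C:6]2=[N:3][C@H:4](C)[CH2:8]2)cc1>>COc1ccc([C:6](/[N:3]=[CH:4]\C)=[CH2:8])cc1`

The two reactions shown share their class: either one, taken from left to right as drawn, is a four-electron ring opening of a 1-azetine.

What stays the same in both reactions is the set of reacting atoms: a four-membered ring of N3, C4, C8 and C6, with a methyl group on C4. In the cyanomethyl member and the 4-methoxyphenyl member alike, the left-hand side is that ring, with its double bond between C6 and N3, and the right-hand side is an open chain running C4, N3, C6, C8. C8-C4 breaks. C8-C6 rises to a double bond, N3-C4 rises to a double bond, and C6-N3 drops to a single bond. The one group that is changed stands on C6, an atom whose bonds change, on both sides: on the left-hand side C6 is a ring atom, and on the right-hand side it is the chain atom between N3 and C8. In the cyanomethyl member a methylene carbon is bonded to C6, and the cyano group sits on that carbon, one atom further off. In the 4-methoxyphenyl member a benzene ring is bonded to C6 through one ring carbon, and the methoxy group sits on the ring carbon opposite.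

Either member's reaction energy is a difference between the reactant and the product, each at its lowest located minimum: right-hand side less left-hand side; the same structures, those optimised at B3LYP-D3(BJ)/def2-SVP, are used at both levels; what is compared throughout is the electronic reaction energy in the gas phase; which member has the lower, that is the more negative, reaction energy is said only for differences above 1.0 kcal/mol.

Taken at M06-2X/def2-TZVP, the reaction energy is -3.7 kcal/mol in the cyanomethyl member's case and 0.5 kcal/mol in the 4-methoxyphenyl member's: a difference of 4.2 kcal/mol, and the cyanomethyl member lies lower.

At ωB97M-V/def2-TZVP the reaction energy of the cyanomethyl member is -1.9 kcal/mol and that of the 4-methoxyphenyl member 2.3 kcal/mol: the cyanomethyl member is lower in reaction energy by 4.2 kcal/mol.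

Subtracting the cyanomethyl member's reaction energy from the 4-methoxyphenyl member's gives the energy of a formal exchange: the 4-methoxyphenyl member's reaction forwards, the cyanomethyl member's backwards.

On going from M06-2X/def2-TZVP to ωB97M-V/def2-TZVP the reaction energy of the cyanomethyl member shifts by +1.8 kcal/mol, the one of the 4-methoxyphenyl member by +1.8 kcal/mol; the difference is +4.2 kcal/mol both times: unchanged to the tenth.

From 336 reactions of this class 399 pairs were formed and counted: signs aside, the median is 2.1 kcal/mol for a reaction energy's shift and 0.2 kcal/mol for a difference's change, and 0.6 kcal/mol bounds the change in eight pairs out of ten; of 296 pairs with a lower member at M06-2X/def2-TZVP, that member is still the lower at ωB97M-V/def2-TZVP in 273, the other one in none, and the call is too close in 23; that count includes this pair.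

For a pair of the class that was not counted, take the difference as it stands at M06-2X/def2-TZVP and use that value at ωB97M-V/def2-TZVP: eight pairs out of ten stay within 0.6 kcal/mol; the lower member stays the lower in 273 of 296 pairs that can be ranked; the 0.2 kcal/mol of a difference compares with 2.1 kcal/mol for a reaction energy on its own: at least double; the 0.6 kcal/mol reflects how the differences scatter, not how accurate either level is.

The rule holds exactly here: the difference is the same to the tenth at both settings; the cyanomethyl member stays the lower member, at M06-2X/def2-TZVP and at ωB97M-V/def2-TZVP.

How often such an estimate holds was counted on some computed cases of the class; for further cases it may hold less often.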